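`C/[N+:5]([CH2-:1])=[CH:10]\c1ccc([N+](=O)[O-])cc1.FC(F)(F)[C:4]#[CH:7]>>C[N:5]1[CH2:1][C:4](C(F)(F)F)=[CH:7][C@@H:10]1c1ccc([N+](=O)[O-])cc1`

`C/[N+:5]([CH2-:1])=[CH:10]\[C:9](C)=[O:2].FC(F)(F)[C:4]#[CH:7]>>C[N:5]1[CH2:1][C:4](C(F)(F)F)=[CH:7][C@@H:10]1[C:9](C)=[O:2]`

The two reactions shown share their class: either one, taken from left to right as drawn, is a 1,3-dipolar cycloaddition of an azomethine ylide to an alkyne.

One swap between the two structures: the group on C10 is a 4-nitrophenyl ring in the 4-nitrophenyl member and an acetyl group in the acetyl member. Left-hand side, in each member: two separate molecules. One is the azomethine ylide, with N5 drawn positive, doubly bonded to C10 and singly bonded to a methyl group and to C1, a methylene end drawn negative. The other is the alkyne, C4 triply bonded to C7, with a trifluoromethyl group on C4 and a hydrogen on C7. Right-hand side: one neutral molecule, a five-membered ring of N5, C1, C4, C7 and C10. Two bonds are new on that side, for both members: C10-C7 forms and C1-C4 forms. C7-C4 is a double bond in the ring, and the double bond at N5 is gone, with a single bond to C10 in its place. The charges on N5 and C1 are gone too. The changed group sits directly on C10, one of the atoms whose bonds change, on both sides of each reaction. In the acetyl member it is joined through C9, which carries O2 and a methyl group. In the 4-nitrophenyl member it is joined through a ring carbon, and the nitro group stands para to that carbon, further off from the reacting atoms.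

Both reaction energies are defined alike: the difference between the separate, relaxed molecules of the two sides, with the left-hand side subtracted; neither the level nor the medium changes: each number is a reaction energy at B3LYP-D3(BJ)/def2-SVP in the gas phase; two reaction energies within 1.0 kcal/mol of each other are too close to call; otherwise the more negative one is named as the lower; the structures of reactants and products were optimised once, at B3LYP-D3(BJ)/def2-SVP, and their harmonic frequencies come from that level too; free energy is meant at 298.15 K, with each molecule as an ideal gas at 1 atm; both reactions join two molecules into one; the entropy lost with the free motion of two molecules enters only the free energy, with a plus sign.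

The reaction energies in electronic energy are -87.6 kcal/mol (the 4-nitrophenyl member) and -78.5 kcal/mol (the acetyl member), so that the 4-nitrophenyl member lies 9.1 kcal/mol lower.

Taken in free energy, the reaction energy is -70.9 kcal/mol in the 4-nitrophenyl member's case and -62.1 kcal/mol in the acetyl member's: the 4-nitrophenyl member is lower in reaction energy by 8.8 kcal/mol.

The difference, the acetyl member's reaction energy less the 4-nitrophenyl member's, is itself a reaction energy: that of a formal exchange, the acetyl member's reaction run forwards and the 4-nitrophenyl member's run backwards.

From electronic energy to free energy, +16.7 kcal/mol is the shift of the 4-nitrophenyl member's reaction energy and +16.4 kcal/mol that of the acetyl member's; with its sign, the difference is +9.1 kcal/mol before and +8.8 kcal/mol after the change, 0.3 kcal/mol apart.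

The count for this class covers 545 pairs built from 374 reactions: this change of the kind of energy shifts a reaction energy by 17.7 kcal/mol and the difference within a pair by 0.7 kcal/mol, median sizes; in eight pairs out of ten the difference changes by at most 1.6 kcal/mol; a lower member can be named in electronic energy in 468 pairs: in free energy the same member is lower in 429, the other in none, and the call is too close in 39; this pair was itself counted.

Looking ahead to the next pair of this class, the difference in electronic energy is kept as the estimate in free energy, with 1.6 kcal/mol either way covering eight cases out of ten; of the 468 ranked pairs the ranking survives in 429; the 0.7 kcal/mol of a difference compares with 17.7 kcal/mol for a reaction energy on its own: at least double; what is measured is the change of the kind of energy, not the error of the harmonic treatment.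

Held against that rule, this pair's difference changes by 0.3 kcal/mol, within the rule's 1.6 kcal/mol; and the 4-nitrophenyl member keeps the lower reaction energy from electronic energy to free energy.

How often such an estimate holds was counted on some computed cases of the class; for further cases it may hold less often.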